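Start with what the forecaster could see, and what it could not. It had the two drawn molecules, the list of bonds that change, and the method by which the energies were to be obtained. It had no number from the calculation. You are in the same position for the next few minutes, so look at the drawing with me: `C[C:6](=O)[CH:7](C)C.O[OH:2]>>C[CH2:7]C.C[C:6](=O)[O:2]O`.

Who is who? Partner A is `O[OH:2]`, which bears O2 and H2, and partner B is `C[C:6](=O)[CH:7](C)C`, which bears C6 and C7. C6 is the carbonyl carbon, and C7 is the carbon next to it that carries two methyl groups. Four things happen. C6-O2 forms. C7-H2 forms. O2-H2 breaks. C7-C6 breaks. What comes out is `CCC` and `CC(=O)OO`. The four reacting atoms close a ring of four atoms at the transition state, and that ring is what the whole forecast turned on.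

How did the reasoning go? The forecaster pictured a single exchange in which oxygen goes to the carbonyl carbon while its hydrogen crosses to the alkyl carbon. It reasoned that a hydrogen transfer through so small a ring should be costly, since the orbitals could not line up well. The forecaster thought that the receiving carbon would have no special means of carrying whatever character develops on it. It expected some help from the carbonyl group, which should draw the incoming oxygen toward its carbon. Even so, the forecaster concluded that the barrier would lie beyond thermal reach. For the geometry, it expected the carbon-carbon bond to be stretched a good deal at the saddle point, and it expected the new bond from carbon to hydrogen to be still long there. As to position, the forecaster reasoned that the reaction should release only some energy and that all four changes would be in progress, so it guessed a transition state midway between the two sides.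

Now you may open the calculation. Take the geometry before anything else, beginning with the bond that holds the two carbons. At the start you find a C7-C6 distance of 1.52 Å at the reactant end of the path, and the optimised saddle point has a C7-C6 distance of 2.05 Å at the transition state. On this bond, the forecast of 2.10 Å for C7-C6 is 0.05 Å longer than the calculated value and counts as a hit.

What about the hydrogen? It leaves oxygen from an O2-H2 distance of 0.99 Å at the reactant end of the path. At the saddle point it sits between its two neighbours, with an O2-H2 distance of 1.34 Å at the transition state and a C7-H2 distance of 1.33 Å. The forecast of 1.45 Å for C7-H2 is 0.12 Å longer than the calculated value and counts as a hit.

Which atoms move when the system crosses the top? The saddle point has a single imaginary frequency of 1320i cm-1. In that motion O2-H2 makes up 52% of the stretching of the four forming and breaking bonds in the imaginary mode, and C7-H2 makes up 47% of the stretching of the four forming and breaking bonds in the imaginary mode.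

How high is the top? You need a convention before any energy is named: the level is ωB97M-V/def2-TZVP//B3LYP-D3(BJ)/def2-SVP in the gas phase and the energies are given in electronic energy, unless something else is named; a barrier is counted from the separated molecules. Splitting the climb between the two molecules, the electronic distortion energy of partner A at B3LYP-D3(BJ)/def2-SVP in the gas phase, 37.9 kcal/mol, is smaller than that of partner B, 42.9 kcal/mol. Against that cost stands an electronic interaction energy of -26.3 kcal/mol between the two distorted partners at the transition state at B3LYP-D3(BJ)/def2-SVP in the gas phase. With the geometry method alone you get a barrier in electronic energy above the separated molecules at B3LYP-D3(BJ)/def2-SVP in the gas phase that comes to 54.4 kcal/mol. The refined energy yields a barrier in electronic energy above the separated molecules at ωB97M-V/def2-TZVP//B3LYP-D3(BJ)/def2-SVP in the gas phase that comes to 63.6 kcal/mol. For the height, then, the blind forecast of 65.0 kcal/mol for the barrier in electronic energy above the separated molecules at ωB97M-V/def2-TZVP//B3LYP-D3(BJ)/def2-SVP in the gas phase lies 1.4 kcal/mol over the calculated value and counts as a hit.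

One question is left: where along the way does the saddle point lie? A second convention is needed here: by bond order is meant the Wiberg bond order in the IAO basis, by charge the IAO charge, at B3LYP-D3(BJ)/def2-SVP. Go through the bonds one at a time. Of the two that break, C7-C6 has covered 64% of the way to its product bond order at the transition state, and O2-H2 has covered 62% of the way to its product bond order. Of the two that form, C7-H2 has covered 41% of the way to its product bond order, and C6-O2 has covered 31% of the way to its product bond order. Over the whole ring, the four forming and breaking bonds have made 49% of their change in bond order on average. Regarding position, the blind forecast that the transition state would be central holds: the saddle point is central.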